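The reaction as drawn, `Clc1cccc([C:6](=[S:1])[O:4][c:2]2ccccc2)c1>>Clc1cccc([C:6]([S:1][c:2]2ccccc2)=[O:4])c1`, places three groups on C6: S1 by a double bond, O4 by a single bond, and a benzene ring with a chlorine atom meta to the point of attachment. O4 in turn carries a phenyl ring through its carbon C2, and S1 has no other neighbour. As drawn, from left to right, this step is a 1,3 shift of an aryl group from oxygen to sulfur in O-aryl thiono compounds. Reading the two sides against each other, C2-S1 forms and C2-O4 breaks in the same step, while O4-C6 rises to a double bond and C6-S1 drops to a single bond.

This case raises a question of definition, since one saddle point can carry several numbers, each of them correct. How high is the barrier of this shift? What becomes of the number as one kind of energy replaces another? From which point is it counted, and where does the step end?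

What follows is electronic energy at ωB97M-V/def2-TZVP on geometries from B3LYP-D3(BJ)/def2-SVP in the gas phase, with each barrier counted from the reactant at its lowest located minimum, wherever nothing else is named. On that footing the shift faces a 43.6 kcal/mol barrier above the reactant at its lowest located minimum, in electronic energy at ωB97M-V/def2-TZVP//B3LYP-D3(BJ)/def2-SVP in the gas phase.

Zero-point vibration is the first term to enter, and the shift then faces a 41.9 kcal/mol barrier above the reactant at its lowest located minimum, in electronic energy with zero-point energy at ωB97M-V/def2-TZVP//B3LYP-D3(BJ)/def2-SVP in the gas phase. Thermal terms come next, with a 41.8 kcal/mol barrier above the reactant at its lowest located minimum, in enthalpy at ωB97M-V/def2-TZVP//B3LYP-D3(BJ)/def2-SVP in the gas phase. Going on to the free energy, the calculation arrives at a 42.8 kcal/mol barrier above the reactant at its lowest located minimum, in free energy (harmonic, 1 atm) at ωB97M-V/def2-TZVP//B3LYP-D3(BJ)/def2-SVP in the gas phase. The treatment of the low modes then leads to a 42.2 kcal/mol barrier above the reactant at its lowest located minimum, in free energy (low modes after Grimme, 1 atm) at ωB97M-V/def2-TZVP//B3LYP-D3(BJ)/def2-SVP in the gas phase.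

A standard state is the reference pressure or concentration at which every species is taken to stand when a free energy is quoted. With the reference changed, the harmonic treatment yields a 42.8 kcal/mol barrier above the reactant at its lowest located minimum, in free energy (harmonic, 1 M) at ωB97M-V/def2-TZVP//B3LYP-D3(BJ)/def2-SVP in the gas phase. The corresponding value with the low modes treated is a 42.2 kcal/mol barrier above the reactant at its lowest located minimum, in free energy (low modes after Grimme, 1 M) at ωB97M-V/def2-TZVP//B3LYP-D3(BJ)/def2-SVP in the gas phase.

From where is the barrier counted? A single molecule rearranges here, with no second partner to separate from. The path itself offers a starting point of its own, the minimum at its reactant end. Counted from there, the shift faces a 43.6 kcal/mol barrier above the minimum at the reactant end of the path, in electronic energy at ωB97M-V/def2-TZVP//B3LYP-D3(BJ)/def2-SVP in the gas phase.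

The step leads to `[O:4]=[C:6]([S:1][c:2]1ccccc1)c1cccc(Cl)c1`, with the phenyl ring on S1 and a double bond between C6 and O4. The step has a -10.9 kcal/mol reaction energy between the minima at the two ends of the path, in electronic energy at ωB97M-V/def2-TZVP//B3LYP-D3(BJ)/def2-SVP in the gas phase. The geometry method returns a -9.1 kcal/mol reaction energy between the minima at the two ends of the path, in electronic energy at B3LYP-D3(BJ)/def2-SVP in the gas phase.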